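Student: When this aldehyde with a trifluoromethyl group meets an alkene in a four-membered ring, what happens, and how high is the barrier?

Tutor: Start with what is drawn: `FC(F)(F)/[CH:4]=[CH:6]/[CH:7]=[O:5].C1C[CH:1]=[CH:2]1>>FC(F)(F)[C@H:4]1[CH:6]=[CH:7][O:5][C@H:1]2CC[C@@H:2]12`. On the left, the trifluoromethyl group sits on C4, C4 is double-bonded to C6, C6 is joined to C7, and C7 carries O5 as its carbonyl oxygen. In the partner, C1 and C2 are the two carbons of the double bond in the four-membered ring. Two bonds form, C4-C2 and O5-C1, and the structure on the right has a six-membered ring that holds O5. As drawn, C6-C7 rises to a double bond, while C4-C6, C7-O5 and C2-C1 each drop to a single bond.

As drawn, from left to right, this step is a hetero-Diels-Alder reaction of a heterodiene with an alkene.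

The forecaster reasoned that the trifluoromethyl group on C4 would pull electron density out of the unit running from C4 to O5. The forecaster argued that no intermediate with separated charges would be favoured, so the bonds should change in one stage. It expected C4-C2 to change ahead of O5-C1 because overlap at C4 should be stronger and the oxygen lobe should be more contracted. The forecaster reasoned that forming two sigma bonds from two pi bonds would release energy, so the transition state should be early. The forecaster guessed a figure for the barrier above the complex of the two partners.

Now follow the path in the calculation. The level is B3LYP-D3(BJ)/def2-SVP in the gas phase, the energies are given in electronic energy and a barrier is counted from the complex of the two partners, unless something else is named. Throughout, by bond order is meant the Wiberg bond order in the IAO basis.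

Take the forming bonds C4-C2 and O5-C1 on the climb: 27% of the way along the stretch of the path in which the bonds change, the electronic energy at B3LYP-D3(BJ)/def2-SVP in the gas phase lies 12.5 kcal/mol above the complex of the two partners; C4-C2 measures 2.32 Å (bond order 0.19), O5-C1 measures 2.40 Å (0.11).

Where does the transition state lie? The transition state lies at 46% of the stretch of the path in which the bonds change.

How high is that point? The climb comes out as a barrier that comes to 20.9 kcal/mol in electronic energy above the complex of the two partners at ωB97M-V/def2-TZVP//B3LYP-D3(BJ)/def2-SVP in the gas phase. On the path itself stands a barrier that comes to 16.2 kcal/mol in electronic energy above the complex of the two partners at B3LYP-D3(BJ)/def2-SVP in the gas phase. The blind forecast of 25.0 kcal/mol for the barrier in electronic energy above the complex of the two partners at B3LYP-D3(BJ)/def2-SVP in the gas phase was 8.8 kcal/mol too high.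

On the position of the transition state, the blind forecast that the transition state would be early holds: early or late is judged here by the bond orders: on average the two forming bonds have come 35% of their way at the transition state (early under 40%, late over 60%), which makes it early; the place on the way, in per cent of the stretch, is a second measure.

Do C4-C2 and O5-C1 change together or one after the other? The blind forecast that C4-C2 would change before O5-C1 along the path has the numbers leaning in its favour: they put C4-C2 ahead, though not by enough on every measure for a firm call. C4-C2 is half changed at 49% of the stretch of the path in which the bonds change, and O5-C1 is half changed at 62% of that stretch. The blind forecast that the path would run in one stage holds: along the path the bonds change in one stage.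

Now return to C4-C2 and O5-C1: 76% of the way along the stretch of the path in which the bonds change, the electronic energy at B3LYP-D3(BJ)/def2-SVP in the gas phase lies 1.5 kcal/mol below the complex of the two partners; C4-C2 measures 1.69 Å (bond order 0.87), O5-C1 measures 1.93 Å (0.64). The path goes on beyond the point at 76% of that stretch: the energy there is still 35.2 kcal/mol above the minimum at the product end of the path. The calculation gives a reaction energy of -36.7 kcal/mol in electronic energy between the minima at the two ends of the path at B3LYP-D3(BJ)/def2-SVP in the gas phase.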